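`CO[C-:2]([CH:4]=[CH2:7])[N+:8]#[C:9]C>>CO[C:2]1=[CH:4][CH2:7][C:9](C)=[N:8]1`

`C[C-:2]([CH:4]=[CH2:7])[N+:8]#[C:9]C>>C[C:2]1=[CH:4][CH2:7][C:9](C)=[N:8]1`

The pair shown is made of two reactions of a single class: from left to right as drawn, a 1,5-electrocyclisation of a C-vinyl nitrile ylide each time.

The methoxy member and the methyl member share one skeleton: on the left-hand side an open chain of five atoms, C7, C4, C2, N8, C9, with a formal minus charge on C2 and a formal plus charge on N8, and on the right-hand side a neutral five-membered ring built from these five atoms. The right-hand side has one new bond, C9-C7, and this bond closes the ring. C2-C4 rises to a double bond, and C4-C7 drops to a single bond. The triple bond between nitrogen and carbon on the left-hand side is gone, and a double bond stands there on the right-hand side. One group is changed: a methoxy group in the methoxy member, a methyl group in the methyl member. On each side it sits directly on C2, an atom whose bonds change, and C2 is bonded to C4 and N8.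

The level B3LYP-D3(BJ)/def2-SVP and the gas phase are common to the four reaction energies; which member has the lower, that is the more negative, reaction energy is said only for differences above 1.0 kcal/mol; structures are not part of the comparison: reactants and products are those of B3LYP-D3(BJ)/def2-SVP, and so are the harmonic frequencies; right-hand side less left-hand side, taken between the reactant and the product, each at its lowest located minimum: that is either member's reaction energy; each free energy is that of ideal gases at 1 atm and 298.15 K. In electronic energy the methoxy member shows a reaction energy of -45.8 kcal/mol, the methyl member one of -42.4 kcal/mol; the methoxy member's reaction energy is the lower of the two, by 3.4 kcal/mol. The methoxy member has a reaction energy of -41.8 kcal/mol in free energy, the methyl member one of -39.1 kcal/mol: the methoxy member is lower in reaction energy by 2.7 kcal/mol. The methyl member's reaction energy less the methoxy member's equals the energy of an exchange on paper, in which the methyl member's reaction runs forwards and the methoxy member's backwards. On going from electronic energy to free energy the reaction energy of the methoxy member shifts by +4.0 kcal/mol, the one of the methyl member by +3.3 kcal/mol; that takes the difference from +3.4 kcal/mol to +2.7 kcal/mol: a change of 0.7 kcal/mol. Within the class (112 counted pairs from 98 reactions), the median shift of a reaction energy is 3.9 kcal/mol in size, the median change of a difference 0.6 kcal/mol; eight in ten differences change by 1.1 kcal/mol or less; ranking is possible in electronic energy for 81 pairs: in free energy the ranking comes out the same in 78, opposite in none, too close to call in 3; this pair is part of that count. In the case of one more pair from this class, take the difference in free energy to be its value in electronic energy: within 1.1 kcal/mol of that value eight times out of ten; the ranking is kept in 78 of 81 ranked pairs; the 0.6 kcal/mol of a difference compares with 3.9 kcal/mol for a reaction energy on its own: at least double; what is measured is the change of the kind of energy, not the error of the harmonic treatment. For this pair the rule is off by 0.7 kcal/mol, a miss within the 1.1 kcal/mol that covers eight pairs in ten; the methoxy member stays the lower member, in electronic energy and in free energy.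

How often such an estimate holds was counted on some computed cases of the class; for further cases it may hold less often.

The electronic reaction energies are better taken from ωB97M-V/def2-TZVP, which on the same geometries gives -54.4 kcal/mol for the methoxy member and -52.0 kcal/mol for the methyl member.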